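Look at the groups on and next to the reacting atoms in this step: `C/C(C(=O)N(C)C)=[C:3]1/[CH2:2][C:4](=O)[O:6]1>>CC(C(=O)N(C)C)=[C:3]=[CH2:2].O=[C:4]=[O:6]`. As drawn, from left to right, this step is a loss of carbon dioxide from a 4-alkylidene beta-lactone to an allene.

What do you see in the reactant, `C/C(C(=O)N(C)C)=[C:3]1/[CH2:2][C:4](=O)[O:6]1`? It holds one four-membered ring, and one member of that ring is an oxygen atom. Take the atoms one by one. C2 is a methylene carbon, with two hydrogens, bonded to C3 and C4. C4 is the carbonyl carbon of the lactone: it bears the carbonyl oxygen and is bonded to the ring oxygen, O6. O6 in turn links C4 to C3. And C3? It carries a double bond out of the ring to a carbon that bears a methyl group and the dimethylamide group.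

Which bonds are gone on the product side? C2-C4 breaks and O6-C3 breaks, and the ring comes apart into two molecules. Which bonds are new? No pair of atoms is newly joined: C2-C3 rises to a double bond, and C4-O6 rises to a double bond. What are the two molecules? One is carbon dioxide, `O=[C:4]=[O:6]`, made of C4, O6 and the former carbonyl oxygen. The other is the allene `[CH2:2]=[C:3]=C(C)C(=O)N(C)C`: C2 is its methylene end, C3 is its middle carbon, and its third carbon bears the methyl and dimethylamide groups.

Only the level of the energy changes: the geometries are those of B3LYP-D3(BJ)/def2-SVP; electronic energies in the gas phase are used throughout; a reaction energy is the difference between the separate, relaxed molecules of the two sides. This step's reaction energy is -3.1 kcal/mol at B3LYP/def2-SVP and 0.5 kcal/mol at B3LYP-D3(BJ)/def2-SVP: a shift of +3.6 kcal/mol; the reaction energy's sign turns between the two levels. Within the class, over 60 counted steps, shifts run from +2.9 kcal/mol to +4.5 kcal/mol in eight cases of ten, with a median of +3.3 kcal/mol; among those counted, this step lies inside that span. Given a further step of the class, the class's rule gives its reaction energy at B3LYP-D3(BJ)/def2-SVP as the one at B3LYP/def2-SVP plus 3.3 kcal/mol, allowing 1.2 kcal/mol, that span's farthest reach from its median; it is the shift's spread that the margin measures: how near either level comes to the true value is another matter. On this step: -3.1 kcal/mol plus 3.3 kcal/mol gives 0.2 kcal/mol, against 0.5 kcal/mol at B3LYP-D3(BJ)/def2-SVP; 0.3 kcal/mol apart, inside the margin.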